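On the left of `C[N-:8][N+:7]#[C:3]c1cccc(C#N)c1.FC(F)(F)[C:6]#[N:2]>>C[n:8]1[n:7][c:3](-c2cccc(C#N)c2)[n:2][c:6]1C(F)(F)F` every reacting atom can be placed by its neighbours. N8 carries a methyl group and the formal minus charge, and N7 beside it carries the formal plus charge. C3, at the other end of that chain, holds a benzene ring with a cyano group of its own, and that cyano group stands unchanged on the right. On the other partner, C6 carries a trifluoromethyl group, and N2 has only its triple bond to C6. On the right, each of those groups is still where it was, and N8, N7, C3, N2 and C6 make up one five-membered ring. To get there, two bonds form: C3-N2 and N8-C6. C3-N7 and N2-C6 are drawn as triple bonds on the left and stand in the ring on the right.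

As drawn, from left to right, this step is a 1,3-dipolar cycloaddition of a nitrile imine to a cyano group.

What I want from the calculation is plain. How high is the barrier between these two partners? And how far does that figure differ from one level to another on the same structures? The saddle point and the minima on both sides were optimised at B3LYP-D3(BJ)/def2-SVP, and every other level here is a single point on those structures. For the numbers, what follows is electronic energy at B3LYP-D3(BJ)/def2-SVP in the gas phase, with each barrier counted from the complex of the two partners, wherever nothing else is named.

I start with the shifts. First comes the level that keeps the functional and changes the basis set. Set against B3LYP-D3(BJ)/def2-SVP, B3LYP-D3(BJ)/6-31G(d)//B3LYP-D3(BJ)/def2-SVP moves the barrier, counted from the complex of the two partners, by 0.7 kcal/mol: the two values count as about the same; both barriers are in electronic energy in the gas phase. Next come two levels that change both the functional and the basis set. Set against B3LYP-D3(BJ)/def2-SVP, ωB97M-V/def2-TZVP//B3LYP-D3(BJ)/def2-SVP raises the barrier, counted from the complex of the two partners, by 1.1 kcal/mol; both barriers are in electronic energy in the gas phase. The remaining single point is the one with the other range-separated name. Set against B3LYP-D3(BJ)/def2-SVP, ωB97X-D/6-311+G(d,p)//B3LYP-D3(BJ)/def2-SVP raises the barrier, counted from the complex of the two partners, by 1.6 kcal/mol; both barriers are in electronic energy in the gas phase.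

Now for the barriers themselves, which are the figures a paper quotes. The optimised structures give a barrier of 4.6 kcal/mol in electronic energy above the complex of the two partners at B3LYP-D3(BJ)/def2-SVP in the gas phase. The first single point gives a barrier of 3.9 kcal/mol in electronic energy above the complex of the two partners at B3LYP-D3(BJ)/6-31G(d)//B3LYP-D3(BJ)/def2-SVP in the gas phase. Next in the same order stands a barrier of 5.7 kcal/mol in electronic energy above the complex of the two partners at ωB97M-V/def2-TZVP//B3LYP-D3(BJ)/def2-SVP in the gas phase. The list closes with a barrier of 6.2 kcal/mol in electronic energy above the complex of the two partners at ωB97X-D/6-311+G(d,p)//B3LYP-D3(BJ)/def2-SVP in the gas phase.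

That leaves the other end of the path, the ring product. What is the energy change for the whole step, from the complex of the partners to the ring? The optimised minima give a reaction energy of -86.8 kcal/mol in electronic energy between the minima at the two ends of the path at B3LYP-D3(BJ)/def2-SVP in the gas phase. The first single point gives a reaction energy of -86.1 kcal/mol in electronic energy between the minima at the two ends of the path at B3LYP-D3(BJ)/6-31G(d)//B3LYP-D3(BJ)/def2-SVP in the gas phase. Next stands a reaction energy of -92.6 kcal/mol in electronic energy between the minima at the two ends of the path at ωB97M-V/def2-TZVP//B3LYP-D3(BJ)/def2-SVP in the gas phase. The list closes with a reaction energy of -92.7 kcal/mol in electronic energy between the minima at the two ends of the path at ωB97X-D/6-311+G(d,p)//B3LYP-D3(BJ)/def2-SVP in the gas phase.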